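As drawn, the reactant `C=[c:5]1o[cH:4][cH:8][c:7]1=C` is a five-membered ring of one oxygen and four carbons. C5 and C4 are the two carbons bonded to the oxygen. C5 carries a methylene group outside the ring, and so does its neighbour C7. C8 and C4 each carry one hydrogen, and C8 stands between C7 and C4.

What has to happen to reach the product `C=[C:5]1O[CH:4]1[CH:8]=[C:7]=C`? C5-C7 breaks and C5-C4 forms. The oxygen, C5 and C4 then make up a three-membered ring, with the methylene group still on C5. C8 hangs on C4 as the start of a chain in which C7 holds two double bonds, one to C8 and one to its own methylene group. The four reacting atoms C5, C7, C8 and C4 form a ring of four atoms in the transition state.

What would one expect from the structures alone? The forecaster reasoned that the product should lie high above the flat conjugated reactant, so that the transition state should come late. It expected C5-C7 to stretch and break before C5-C4 closes. The forecaster pictured a delocalised species once that bond has opened, with C5 then expected to swing over to C4. The forecaster concluded that a single transition state would be passed in two recognisable stages, breaking and then forming. It expected the lost conjugation and the homolytic character of the stretched bond to make the barrier very high.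

Before the path is followed, two conventions are needed. On the energies, what follows is electronic energy at B3LYP-D3(BJ)/def2-SVP in the gas phase wherever nothing else is named, with each barrier counted from the minimum at the reactant end of the path. On the bonds, by bond order is meant the Wiberg bond order in the IAO basis.

Where do the two bonds at C5 stand on the reactant side of the summit? The thing to look at is C5, held between its old partner and its new one: 48% into the stretch of the path in which the bonds change, the electronic energy at B3LYP-D3(BJ)/def2-SVP in the gas phase stands at 97.5 kcal/mol above the minimum at the reactant end of the path; C5-C4 is 1.71 Å long (bond order 0.47), C5-C7 is 1.87 Å long (0.64).

How high is the summit? The calculation gives a 101.9 kcal/mol barrier in electronic energy above the minimum at the reactant end of the path at B3LYP-D3(BJ)/def2-SVP in the gas phase. On the same geometry it gives a 100.9 kcal/mol barrier in electronic energy above the minimum at the reactant end of the path at ωB97M-V/def2-TZVP//B3LYP-D3(BJ)/def2-SVP in the gas phase. On the height, the blind forecast of 55.0 kcal/mol for the barrier in electronic energy above the minimum at the reactant end of the path at B3LYP-D3(BJ)/def2-SVP in the gas phase came out 46.9 kcal/mol too low.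

Where on the path does the summit lie? The calculation shows that the transition state lies at 61% of the stretch of the path in which the bonds change. On its position, the blind forecast that the transition state would be late holds: judged by how far the bond changes have come, the transition state is late.

What does the molecule look like beyond the summit? The same two contacts of C5 are the ones to read again: 73% into the stretch of the path in which the bonds change, the electronic energy at B3LYP-D3(BJ)/def2-SVP in the gas phase stands at 98.1 kcal/mol above the minimum at the reactant end of the path; C5-C4 is 1.57 Å long (bond order 0.80), C5-C7 is 2.07 Å long (0.28).

Which of the two bonds at C5 moves ahead of the other? The calculation finds that C5-C4 reaches half of its change at 50% of the stretch of the path in which the bonds change, and that C5-C7 reaches half of its change at 56% of that stretch. On the sequence, the blind forecast that C5-C7 would change before C5-C4 along the path has the numbers leaning against it: they put C5-C4 ahead, though not by enough on every measure for a firm call.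

Does the path fall into separate parts? On its shape, the forecast that the path would run in two stages does not hold: the path runs in one stage.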